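What the forecaster could see was the pair of drawn structures, the list of bonds that change, the method and the medium. What it could not see was any energy, any distance or any bond order. The starting material is `[H]/N=[C:8](/N)[C:3](=C)/[N:6]=[N:1]/N`. The amidine carbon C8 carries an imino group and an amino group and is joined to C3, a carbon that also bears a terminal methylene group and the nitrogen N6. N6 is doubly bonded to N1, and N1 carries an amino group. In the product, `[H]/N=[C:8](/N)[N:1](N)[N:6]=[C:3]=C`, C8 sits on N1. C8-N1 forms and C8-C3 breaks, so the amidine group moves from one end of the chain C3, N6, N1 to the other. On the drawings the double bond between the two nitrogens becomes a single one, and C3 ends up doubly bonded both to N6 and to its methylene carbon. The reacting atoms C8, C3, N6 and N1 make a ring of four atoms at the transition state.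

The forecaster pictured the lone pair on N1 reaching toward C8 while the electrons of the old bond were released into C3. It reasoned that a ring of this size would force the migrating carbon to be partly bonded to both ends at once, and that the cumulated product should be a costlier arrangement than the conjugated starting material. The forecaster expected a high barrier on those grounds. It thought that the push from the nitrogen lone pair and the pull of the amidine nitrogens would keep the barrier below what a shift of a saturated carbon would demand. The forecaster argued that a product lying above the reactant should give a late transition state. It expected the old bond to be stretched a long way there and the new one to be already fairly short.

Now to the computed saddle point, geometry to begin with. The migrating carbon is found with a C8-N1 distance of 1.82 Å at the transition state, against a C8-N1 distance of 1.45 Å at the product end of the path. On this new bond, the blind forecast of 1.85 Å for C8-N1 at the transition state came out 0.03 Å too long, which counts as a hit. The bond being given up starts from a C8-C3 distance of 1.51 Å at the reactant end of the path, and the optimised saddle point has a C8-C3 distance of 2.05 Å at the transition state. The forecast of 2.05 Å for C8-C3 came out exactly right, which counts as a hit.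

How far have the two bonds come? For this question, bond orders are Wiberg bond orders in the IAO basis and charges are IAO charges, at B3LYP-D3(BJ)/def2-SVP. The calculation finds a bond order of 0.51 for C8-N1 at the transition state and a bond order of 0.39 for C8-C3. Counted as progress, on average the two forming and breaking bonds stand at 57% of their change in bond order. Regarding the place of the saddle point on the path, the blind forecast that the transition state would be late does not hold: this is a central transition state.

That leaves the height of the climb. For the energies, what follows is electronic energy at ωB97M-V/def2-TZVP on geometries from B3LYP-D3(BJ)/def2-SVP in the gas phase wherever nothing else is named, with each barrier counted from the minimum at the reactant end of the path. The migration of C8 comes with a barrier of 82.2 kcal/mol in electronic energy above the minimum at the reactant end of the path at ωB97M-V/def2-TZVP//B3LYP-D3(BJ)/def2-SVP in the gas phase. Here the blind forecast of 40.0 kcal/mol for the barrier in electronic energy above the minimum at the reactant end of the path at ωB97M-V/def2-TZVP//B3LYP-D3(BJ)/def2-SVP in the gas phase came out 42.2 kcal/mol too low.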